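The bonds to be made and broken lie between the labelled atoms of this reaction: `COC(=O)O[C:8]1=[CH:5][CH:4]=[CH:3][C@:6]1(C)[C:1](=O)OC>>COC(=O)O[C:8]1=[C:6](C)[C@@H:3]([C:1](=O)OC)[CH:4]=[CH:5]1`. As drawn, from left to right, this step is a [1,5]-sigmatropic shift of an acyl group around a cyclopentadiene ring.

C1-C3 forms and C1-C6 breaks. C1 is the carbonyl carbon of a methyl ester group; it stays attached to its two oxygens throughout, and it is the one atom of that group that changes a partner. The reactant, `COC(=O)O[C:8]1=[CH:5][CH:4]=[CH:3][C@:6]1(C)[C:1](=O)OC`, is built on a ring of five carbons, read round as C8, C5, C4, C3 and C6, and C3 and C6 are neighbours in it. C6 is the tetrahedral carbon of the ring: it bears a methyl group and the ester group through C1, carries no hydrogen, and is the stereocentre of the reactant. C3, the ring atom that receives C1, is drawn with one hydrogen and a double bond to C4. C8 is the other ring neighbour of C6; it bears the oxygen of a methyl carbonate group and is drawn with a double bond to C5. C4 and C5 each carry one hydrogen, and the bond between them is drawn single. Four ring bonds change their drawn order in the same step. C3-C4 drops to a single bond and C5-C8 drops to a single bond, while C6-C8 rises to a double bond and C4-C5 rises to a double bond. In the product, `COC(=O)O[C:8]1=[C:6](C)[C@@H:3]([C:1](=O)OC)[CH:4]=[CH:5]1`, the new carbon-carbon bond places the ester group on C3, which now bears that group and its hydrogen and is the stereocentre; C6 bears the methyl group and stands in the new ring double bond to C8.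

Barriers from the reactant at its lowest located minimum, in electronic energy, in the gas phase, on geometries optimised at B3LYP-D3(BJ)/def2-SVP. 30.3 kcal/mol at M06-2X/def2-TZVP, 31.6 kcal/mol at ωB97M-V/def2-TZVP: this step's barrier moves by +1.3 kcal/mol between the two. The 136 steps of its class computed alike show +1.6 kcal/mol in the median for that change, eight of ten between +1.2 kcal/mol and +1.9 kcal/mol: this step lies inside that span. What to allow for on a next step of this class computed alike: 0.4 kcal/mol around the barrier at M06-2X/def2-TZVP with the class's median added, as in eight of ten or more of these steps. For this step too the sum came within the allowance: 31.9 kcal/mol, 0.3 kcal/mol from its barrier at ωB97M-V/def2-TZVP; with nothing added the two barriers lie 1.3 kcal/mol apart; this step is one of the 136 steps counted.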